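Student: What happens, bond by bond, when these two molecules join, and how high is the climb on the way?

Tutor: Take the step as drawn, `c1ccc([N-:8][N+:9]#[CH:7])cc1.C1CC1[C:5]#[CH:1]>>c1ccc(-[n:8]2[n:9][cH:7][c:5](C3CC3)[cH:1]2)cc1`: two bonds have to be made, C7-C5 and N8-C1, and the drawing breaks none. Let us read the structures slowly. On the left stands `[CH:7]#[N+:9][N-:8]c1ccccc1`. Its chain of three atoms runs from N8, which bears the phenyl ring and the formal negative charge, through N9, which bears the formal positive charge, to C7, which carries one hydrogen and is drawn triple-bonded to N9. The other partner is `[CH:1]#[C:5]C1CC1`. Its triple bond joins C5, which bears the cyclopropyl ring, to C1, the terminal carbon with its one hydrogen.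

Now match the ends of the two molecules: C7 meets C5, and N8 meets C1. With C7-C5 and N8-C1 in place, the atoms N8, N9, C7, C5 and C1 close into a ring of five atoms. The product `c1ccc(-[n:8]2[cH:1][c:5](C3CC3)[cH:7][n:9]2)cc1` carries that ring, with the phenyl ring on N8, the cyclopropyl ring on C5, and a hydrogen on each of C7 and C1. Neither of the drawn triple bonds, C7-N9 and C5-C1, remains in the product; both atom pairs stay joined, as ring bonds. The phenyl ring and the cyclopropyl ring each stay attached by the same bond, to N8 and to C5. The step drawn here, read from left to right, is a 1,3-dipolar cycloaddition of a nitrile imine to an alkyne.

To walk along the path from the reactant end, two conventions come in. The setting, unless another is named: electronic energy, B3LYP-D3(BJ)/def2-SVP, the gas phase, with a barrier measured from the complex of the two partners. Alongside it, by bond order is meant the Wiberg bond order in the IAO basis.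

Start with the atom pairs that have to meet, C7 with C5 and N8 with C1. At 3% of the stretch of the path in which the bonds change, the electronic energy at B3LYP-D3(BJ)/def2-SVP in the gas phase is 9.7 kcal/mol above the complex of the two partners, with C7-C5 at 2.59 Å (bond order 0.08), N8-C1 at 2.60 Å (0.07).

How high is the barrier on the way to C7-C5 and N8-C1? The climb comes out as a barrier of 12.5 kcal/mol at B3LYP-D3(BJ)/def2-SVP in the gas phase, in electronic energy, above the complex of the two partners. Beside it stands a barrier of 14.6 kcal/mol at ωB97M-V/def2-TZVP//B3LYP-D3(BJ)/def2-SVP in the gas phase, in electronic energy, above the complex of the two partners.

Where on the path does the transition state lie, the one in which the reacting atoms N8, N9, C7, C5 and C1 form a ring of five atoms? 21% of the stretch of the path in which the bonds change lies before the transition state. Early or late is judged here by the bond orders: on average the two forming bonds have come 16% of their way at the transition state (early under 40%, late over 60%), which makes it early; the place on the way, in per cent of the stretch, is a second measure. The path has a single stage.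

Now look again at the same two pairs, C7 with C5 and N8 with C1. At 96% of the stretch of the path in which the bonds change, the electronic energy at B3LYP-D3(BJ)/def2-SVP in the gas phase is 72.0 kcal/mol below the complex of the two partners, with C7-C5 at 1.44 Å (bond order 1.22), N8-C1 at 1.50 Å (1.12). At 96% of that stretch the path is not yet at its end: the energy there lies 28.6 kcal/mol above the minimum at the product end of the path. The calculation gives a reaction energy of -100.6 kcal/mol at B3LYP-D3(BJ)/def2-SVP in the gas phase, in electronic energy, between the minima at the two ends of the path.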